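I start with what is drawn: `C=C/C=C/[c:2]1o[cH:9][cH:1][cH:7]1.C/[CH:8]=[CH:5]\C=O>>C=C/C=C/[C@:2]12O[C@H:9]([CH:1]=[CH:7]1)[C@@H:5](C=O)[C@H:8]2C`. On the left stands a five-membered ring with oxygen between C2 and C9. C2 carries a chain of four carbons with two double bonds. C9 carries a hydrogen. In the partner, C8 carries a methyl group and C5 carries a formyl group. As drawn, from left to right, this step is a Diels-Alder reaction.

I read the bonds next. C2-C8 forms and C9-C5 forms. C8-C5 drops to a single bond. C7-C1 rises to a double bond. C2-C7 and C1-C9 each drop to a single bond. In the transition state the reacting atoms make a ring of six atoms, and the calculation has it exo. That is one saddle point. How high is it? Which energy do I quote, and from which zero?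

I fix the convention now: unless something else is named, barriers are counted from the separated molecules and given in electronic energy, in the gas phase, at ωB97M-V/def2-TZVP//B3LYP-D3(BJ)/def2-SVP. I begin with a barrier that comes to 22.8 kcal/mol above the separated molecules, in electronic energy at ωB97M-V/def2-TZVP//B3LYP-D3(BJ)/def2-SVP in the gas phase. The zero-point term brings me to a barrier that comes to 24.0 kcal/mol above the separated molecules, in electronic energy with zero-point energy at ωB97M-V/def2-TZVP//B3LYP-D3(BJ)/def2-SVP in the gas phase. Enthalpy is next, with a barrier that comes to 23.3 kcal/mol above the separated molecules, in enthalpy at ωB97M-V/def2-TZVP//B3LYP-D3(BJ)/def2-SVP in the gas phase. Then I write down a barrier that comes to 37.5 kcal/mol above the separated molecules, in free energy (harmonic, 1 atm) at ωB97M-V/def2-TZVP//B3LYP-D3(BJ)/def2-SVP in the gas phase. The low modes come next, and I hold a barrier that comes to 38.1 kcal/mol above the separated molecules, in free energy (low modes after Grimme, 1 atm) at ωB97M-V/def2-TZVP//B3LYP-D3(BJ)/def2-SVP in the gas phase. The standard state of a dissolved species fixes the concentration at which its free energy is counted. With that state I write a barrier that comes to 35.6 kcal/mol above the separated molecules, in free energy (harmonic, 1 M) at ωB97M-V/def2-TZVP//B3LYP-D3(BJ)/def2-SVP in the gas phase and a barrier that comes to 36.2 kcal/mol above the separated molecules, in free energy (low modes after Grimme, 1 M) at ωB97M-V/def2-TZVP//B3LYP-D3(BJ)/def2-SVP in the gas phase.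

Now the zero. From the complex I count a barrier that comes to 26.6 kcal/mol above the complex of the two partners, in electronic energy at ωB97M-V/def2-TZVP//B3LYP-D3(BJ)/def2-SVP in the gas phase. I also note a barrier that comes to 29.6 kcal/mol above the complex of the two partners, in free energy (low modes after Grimme, 1 atm) at ωB97M-V/def2-TZVP//B3LYP-D3(BJ)/def2-SVP in the gas phase. How far apart do the two zeros lie? Counted from the complex of the two partners the barrier in electronic energy at B3LYP-D3(BJ)/def2-SVP in the gas phase is 5.3 kcal/mol higher than counted from the separated molecules. Keep basis-set superposition in mind: with a double-zeta basis, partners that sit close use each other's basis functions, so the complex and the saddle point both come out a few kcal/mol too low relative to the separated molecules.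

Now the product end of the path. The step shows an 8.3 kcal/mol reaction energy between the minima at the two ends of the path, in electronic energy at B3LYP-D3(BJ)/def2-SVP in the gas phase. It also shows a -2.7 kcal/mol reaction energy between the minima at the two ends of the path, in electronic energy at ωB97M-V/def2-TZVP//B3LYP-D3(BJ)/def2-SVP in the gas phase.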